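Look at `N#[C:5][C:1]([NH2:7])=[O:9]` and start with the carbon C1: it carries a doubly bonded oxygen, O9, an amino group through N7, and a cyano group through C5. There is no hydrogen on C1, and the molecule is cyanoformamide. The step as drawn is `N#[C:5][C:1](=[O:9])[NH2:7]>>[O+:9]#[C-:1].N#[C:5][NH2:7]`. A class means here the same pattern of bonds that form, break or change their order, between the same elements; its members are steps of two public data sets, computed anew.

What else sits on the reacting atoms? N7 carries two hydrogens, and they stay on N7 on both sides of the arrow. C5 carries the triple bond to the unlabelled nitrogen of the cyano group, and that bond is drawn the same on both sides. O9 has C1 as its sole neighbour. One molecule stands on the left and two stand on the right, so you are looking at a fragmentation with no partner.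

Which bonds have to change? C1 is bonded to both C5 and N7, and those two atoms are not bonded to each other in the reactant. C1-C5 breaks. C1-N7 breaks. N7-C5 forms. How many is that? Two bonds break and one forms. And what do the reacting atoms do at the saddle point? There C1, C5 and N7 form a ring of three atoms, and C1-O9 lies outside it.

What stands at the end? `[C-:1]#[O+:9]` is carbon monoxide, with a triple bond between C1 and O9, a formal negative charge on C1 and a formal positive charge on O9. `N#[C:5][NH2:7]` is cyanamide, where the new bond joins the amino nitrogen N7 to the cyano carbon C5.

The geometries come from B3LYP-D3(BJ)/def2-SVP; the barriers, electronic energies in the gas phase, count from the minimum at the reactant end of the path. The barrier of this step: 83.6 kcal/mol at B3LYP/def2-SVP; 83.5 kcal/mol at B3LYP-D3(BJ)/def2-SVP; the move, -0.1 kcal/mol. Among the 58 steps of its class computed alike the median move is -0.6 kcal/mol; between -1.3 kcal/mol and -0.1 kcal/mol lie eight of ten: this step lies at the upper edge of that span. Add the class's median to a barrier at B3LYP/def2-SVP: in eight of ten or more of these steps the sum lay within 0.7 kcal/mol of the barrier at B3LYP-D3(BJ)/def2-SVP; on a next step of the class allow for as much. For this step too the sum came within the allowance: 83.0 kcal/mol, 0.5 kcal/mol from its barrier at B3LYP-D3(BJ)/def2-SVP; taken as it is, the barrier at B3LYP/def2-SVP misses that at B3LYP-D3(BJ)/def2-SVP by 0.1 kcal/mol; this step is one of the 58 steps counted.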